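`C/[CH:8]=[CH:9]/[CH:5]=[CH2:6].C[C:7]#[C:3]C#N`

Notes for later: one fork, two pairings. Bonds to make: C6 and C8 of `C/[CH:8]=[CH:9]/[CH:5]=[CH2:6]` each have to pick up a new bond to either C7 or C3 of `C[C:7]#[C:3]C#N`. Reading the labels, C8 carries the methyl group and C6 is the methylene end of the four-carbon chain, while C7 carries a methyl group and C3 carries the cyano group. Two pairings are possible, and each one forms two bonds. On the ortho path, C6-C7 and C8-C3 form: `C/[CH:8]=[CH:9]/[CH:5]=[CH2:6].C[C:7]#[C:3]C#N>>C[C@@H:8]1[CH:9]=[CH:5][CH2:6][C:7](C)=[C:3]1C#N`. On the meta path, C6-C3 and C8-C7 form: `C/[CH:8]=[CH:9]/[CH:5]=[CH2:6].C[C:7]#[C:3]C#N>>C[C@@H:8]1[CH:9]=[CH:5][CH2:6][C:3](C#N)=[C:7]1C`.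

The names come from the products. In the ortho product `C[C:7]1=[C:3](C#N)[C@H:8](C)[CH:9]=[CH:5][CH2:6]1`, C8 is bonded to C3, which puts the ring carbon with the methyl group right next to the ring carbon with the cyano group. In the meta product `C[C:7]1=[C:3](C#N)[CH2:6][CH:5]=[CH:9][C@H:8]1C`, C8 is bonded to C7, and C7 stands between C8 and C3. Both products are six-membered rings.

The rest of the bookkeeping is shared by both paths. C5-C9 rises to a double bond. C6-C5 drops to a single bond. C9-C8 drops to a single bond. C7-C3 drops to a double bond. The two paths differ only in which end of the chain meets which end of the triple bond.

Questions to carry along: how high is the barrier on each path? At each transition state, does one new bond run ahead of the other, or do the two come in step? And what separates the two transition states?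

Start with ortho. The reacting atoms form a ring of six atoms at the transition state, and the same goes for meta. The optimised ortho structure has C6-C7 at 2.06 Å and C8-C3 at 2.66 Å at the ortho transition state. For tracking bond progress, note that the bond orders are of Wiberg's kind, in the IAO basis, at B3LYP-D3(BJ)/def2-SVP. On that scale, C6-C7 stands at 41% of its change in bond order at the ortho transition state, and C8-C3 stands at 18% of its change in bond order.

Now the same look at meta, with the same four chain carbons and the triple bond turned end for end. The optimised meta structure has C6-C3 at 2.31 Å and C8-C7 at 2.32 Å at the meta transition state. Here C6-C3 stands at 27% of its change in bond order, and C8-C7 stands at 29% of its change in bond order.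

Time for the energies. The setting, unless another is named: electronic energy, ωB97M-V/def2-TZVP//B3LYP-D3(BJ)/def2-SVP, the gas phase, with a barrier measured from the separated molecules. Setting the two paths side by side, from the meta path to the ortho path the barrier in electronic energy above the separated molecules at ωB97M-V/def2-TZVP//B3LYP-D3(BJ)/def2-SVP in the gas phase goes down by 1.5 kcal/mol, from 23.6 kcal/mol to 22.1 kcal/mol. In the calculation, the ortho path is favoured over the meta path, of the paths computed.

Next, the products at the far end of each path: the reaction energy in electronic energy between the separate, relaxed molecules of the two sides at ωB97M-V/def2-TZVP//B3LYP-D3(BJ)/def2-SVP in the gas phase on the meta path, -62.0 kcal/mol, is higher than that on the ortho path, -63.1 kcal/mol.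

Then the transition states themselves, one path at a time. For the ortho pairing, C6-C7 at the ortho transition state, 2.06 Å, is shorter than C8-C3, 2.66 Å, and at the ortho transition state, C6-C7 is further along than C8-C3. For the meta pairing, C6-C3 at the meta transition state, 2.31 Å, and C8-C7, 2.32 Å, are about the same, and C8-C7 and C6-C3 are about equally far along at the meta transition state. As for position along the reaction coordinate, the transition state is early in both paths.

The calculation also has a second pair of barriers to keep beside the first: the barrier in electronic energy above the separated molecules at B3LYP-D3(BJ)/def2-SVP in the gas phase on the meta path, 18.7 kcal/mol, is higher than that on the ortho path, 14.8 kcal/mol.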